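Which bonds are lost and which are new when the bicyclic molecule on the left of `COC(=O)[C:5]1=[CH:8][C@H:9]2C[C@@H](OC(C)=O)[C@@H:1]1[O:2][C:7]2=O>>COC(=O)[C:5]1=[CH:1][C@H](OC(C)=O)C[CH:9]=[CH:8]1.O=[C:7]=[O:2]` gives the two molecules on its right? C1 bears one hydrogen and the ring oxygen O2, and its carbon neighbours are C5 and the ring carbon that carries the acetate group. C9 bears one hydrogen, and its neighbours are C7, C8 and a methylene group. C5 carries the methyl ester group and is double-bonded to C8, which bears one hydrogen. C7 is the carbonyl carbon of a lactone, with O2 as its ring oxygen. As drawn, from left to right, this step is a retro-Diels-Alder loss of carbon dioxide from the bicyclic adduct of a 2-pyrone and an alkene. The reactant is a six-membered carbocycle spanned by a lactone bridge of two atoms. The bridge ends at C1 and C9. The product side holds two separate molecules. One is carbon dioxide, `O=[C:7]=[O:2]`, built from C7, O2 and the carbonyl oxygen of the lactone. The other is `COC(=O)[C:5]1=[CH:1][C@H](OC(C)=O)C[CH:9]=[CH:8]1`, a cyclohexadiene built on the six ring carbons of the carbocycle. Two bonds break. C9-C7 breaks at one end of the bridge, and C1-O2 breaks at the other. No new bond joins atoms that stand apart in the reactant. C5-C1 rises to a double bond, and C9-C8 rises to a double bond. C8-C5 drops to a single bond. O2-C7 rises to a double bond. Reaction energies are differences between the separate, relaxed molecules of the two sides; the comparison is of electronic energies in the gas phase; only the level of the energy changes: the geometries are those of B3LYP-D3(BJ)/def2-SVP. This step's reaction energy is -1.3 kcal/mol at B3LYP-D3(BJ)/def2-SVP and -8.8 kcal/mol at B3LYP-D3(BJ)/def2-TZVP; that is a shift of -7.5 kcal/mol. Over 384 counted steps of this class, the same change of level shifts the reaction energy by -6.7 kcal/mol in the median, by -7.5 kcal/mol to -6.2 kcal/mol in eight of ten; among those counted, this step lies at the lower end of that span. As to a further step of the class, the reaction energy at B3LYP-D3(BJ)/def2-TZVP is estimated as the one at B3LYP-D3(BJ)/def2-SVP less 6.7 kcal/mol, allowing 0.8 kcal/mol, that span's farthest reach from its median; the margin tells how well the one level can stand in for the other in this class, not how accurate either is. This step by the rule: -1.3 kcal/mol less 6.7 kcal/mol comes to -8.0 kcal/mol; the value computed at B3LYP-D3(BJ)/def2-TZVP is -8.8 kcal/mol; the difference, 0.8 kcal/mol, is inside the margin.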